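Student: What does this azide do with this alkene, and how high is the barrier?

Tutor: Let us take it slowly and begin with the drawing itself, from the left side to the right side: `COC[N:7]=[N+:1]=[N-:3].C[C:2](C)=[CH:4]OC(F)(F)F>>COC[N:7]1[N:1]=[N:3][C:2](C)(C)[C@H:4]1OC(F)(F)F`

Read the azide side. N7 is the nitrogen that carries the methoxymethyl group, N1 is the middle atom of the chain of three nitrogens, and N3 is the terminal nitrogen, with nothing else attached to it. As drawn, N1 carries the formal positive charge and N3 the formal negative charge.

Now read the alkene side. C2 and C4 are joined by the double bond. C2 carries two methyl groups and no hydrogen, while C4 carries one hydrogen and the oxygen of a trifluoromethoxy group. The two ends of the double bond carry unlike groups, and so do the two ends of the azide chain.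

Then the right side. The drawn molecule there holds a ring of five atoms. Two bonds form: N7-C4 and N3-C2. The nitrogen with the methoxymethyl group thus ends up joined to the carbon with the trifluoromethoxy group, and the terminal nitrogen to the carbon with the two methyl groups. C4-C2 drops to a single bond, and N7-N1 drops to a single bond as well.

As drawn, from left to right, this step is a 1,3-dipolar cycloaddition of an azide to an alkene.

Now we follow the path from the reactant end. For the energies, unless something else is named, barriers are counted from the complex of the two partners and given in electronic energy, in the gas phase, at B3LYP-D3(BJ)/def2-SVP. For the bonds, bond orders are Wiberg bond orders in the IAO basis.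

Watch the atoms N7 and C4, and the atoms N3 and C2: once 4% of the stretch of the path in which the bonds change lies behind, the electronic energy at B3LYP-D3(BJ)/def2-SVP in the gas phase has come to 12.6 kcal/mol above the complex of the two partners; N7-C4 measures 2.48 Å (bond order 0.07), N3-C2 measures 2.52 Å (0.06).

Where does the transition state lie?

The transition state lies at 41% of the stretch of the path in which the bonds change.

How high is the climb to it?

The calculation gives a barrier of 21.9 kcal/mol in electronic energy above the complex of the two partners at B3LYP-D3(BJ)/def2-SVP in the gas phase. Beside it stands a barrier of 26.7 kcal/mol in electronic energy above the complex of the two partners at ωB97M-V/def2-TZVP//B3LYP-D3(BJ)/def2-SVP in the gas phase.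

How far have the two forming bonds changed at this transition state?

The two forming bonds have made 35% of their change in bond order at the transition state, on average: by that measure (under 40% early, over 60% late) it is early; where it lies on the way, in per cent of the stretch, is another measure.

The path has a single stage.

Now look again at N7-C4 and N3-C2: once 96% of the stretch of the path in which the bonds change lies behind, the electronic energy at B3LYP-D3(BJ)/def2-SVP in the gas phase has come to 10.8 kcal/mol below the complex of the two partners; N7-C4 measures 1.59 Å (bond order 0.91), N3-C2 measures 1.53 Å (0.93).

The path goes on beyond the point at 96% of that stretch: the energy there is still 12.9 kcal/mol above the minimum at the product end of the path. The calculation finds a reaction energy of -23.7 kcal/mol in electronic energy between the minima at the two ends of the path at B3LYP-D3(BJ)/def2-SVP in the gas phase.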